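I start with the bonds in `O=[N+]([O-])c1cccc([C@H:4]2[CH:8]=[CH:2][CH2:9][S@@:7](=O)[O:3]2)c1>>O=[N+]([O-])c1cccc(/[CH:4]=[CH:8]\[CH:2]=[CH2:9])c1.O=[S:7]=[O:3]`: C9-S7 has to break, and C4-O3 has to break. As drawn, from left to right, this step is a retro-hetero-Diels-Alder loss of sulfur dioxide from a sultine to a diene. Now the rest of the ring. C2-C8 drops to a single bond. C9-C2 rises to a double bond. C8-C4 rises to a double bond. O3-S7 rises to a double bond. The benzene ring with its nitro group stands on C4, and I leave it there.

Next I fix the structures. The saddle point and the minima on both sides were optimised at B3LYP-D3(BJ)/def2-SVP in the gas phase. At the saddle point the reacting atoms form a ring of six atoms, and its shape is exo. Every other level is a single point on those same structures. Two questions are open. How high is the barrier at this saddle point? How far does that number differ from level to level?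

Unless something else is named, an energy here is an electronic energy at B3LYP-D3(BJ)/def2-SVP in the gas phase, and a barrier is counted from the reactant at its lowest located minimum. The calculation gives a 20.3 kcal/mol barrier in electronic energy above the reactant at its lowest located minimum at B3LYP-D3(BJ)/def2-SVP in the gas phase. Now I take the dispersion term away. That level carries a 22.3 kcal/mol barrier in electronic energy above the reactant at its lowest located minimum at B3LYP/def2-SVP//B3LYP-D3(BJ)/def2-SVP in the gas phase. I put the dispersion term back and change the basis set. This single point shows a 16.2 kcal/mol barrier in electronic energy above the reactant at its lowest located minimum at B3LYP-D3(BJ)/def2-TZVP//B3LYP-D3(BJ)/def2-SVP in the gas phase. Three other levels remain. I take a 22.5 kcal/mol barrier in electronic energy above the reactant at its lowest located minimum at PBE0-D3(BJ)/def2-TZVP//B3LYP-D3(BJ)/def2-SVP in the gas phase from the first. The second has a 28.8 kcal/mol barrier in electronic energy above the reactant at its lowest located minimum at M06-2X/6-311+G(d,p)//B3LYP-D3(BJ)/def2-SVP in the gas phase. The third has a 29.1 kcal/mol barrier in electronic energy above the reactant at its lowest located minimum at ωB97X-D/def2-SVP//B3LYP-D3(BJ)/def2-SVP in the gas phase.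

Now the two ends of the step. How far apart do the separate molecules lie? I begin with a reaction energy of 12.2 kcal/mol in electronic energy between the separate, relaxed molecules of the two sides at B3LYP-D3(BJ)/def2-SVP in the gas phase. Then I write down a reaction energy of 4.4 kcal/mol in electronic energy between the separate, relaxed molecules of the two sides at B3LYP/def2-SVP//B3LYP-D3(BJ)/def2-SVP in the gas phase. The basis set change brings a reaction energy of 1.1 kcal/mol in electronic energy between the separate, relaxed molecules of the two sides at B3LYP-D3(BJ)/def2-TZVP//B3LYP-D3(BJ)/def2-SVP in the gas phase. The remaining three are a reaction energy of 9.3 kcal/mol in electronic energy between the separate, relaxed molecules of the two sides at PBE0-D3(BJ)/def2-TZVP//B3LYP-D3(BJ)/def2-SVP in the gas phase, then a reaction energy of 15.6 kcal/mol in electronic energy between the separate, relaxed molecules of the two sides at M06-2X/6-311+G(d,p)//B3LYP-D3(BJ)/def2-SVP in the gas phase. I close this list with a reaction energy of 14.4 kcal/mol in electronic energy between the separate, relaxed molecules of the two sides at ωB97X-D/def2-SVP//B3LYP-D3(BJ)/def2-SVP in the gas phase.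

I go back to the barrier and take the shifts in the same order. The dispersion term comes first. At B3LYP-D3(BJ)/def2-SVP, in electronic energy, the D3(BJ) dispersion term lowers the barrier, counted from the reactant at its lowest located minimum, by 2.0 kcal/mol. Then the basis set: going from B3LYP-D3(BJ)/def2-SVP to B3LYP-D3(BJ)/def2-TZVP//B3LYP-D3(BJ)/def2-SVP, in electronic energy in the gas phase, lowers the barrier, counted from the reactant at its lowest located minimum, by 4.1 kcal/mol. I move on to the remaining three levels. For the first of them, going from B3LYP-D3(BJ)/def2-SVP to PBE0-D3(BJ)/def2-TZVP//B3LYP-D3(BJ)/def2-SVP, in electronic energy in the gas phase, raises the barrier, counted from the reactant at its lowest located minimum, by 2.2 kcal/mol. For the second, going from B3LYP-D3(BJ)/def2-SVP to M06-2X/6-311+G(d,p)//B3LYP-D3(BJ)/def2-SVP, in electronic energy in the gas phase, raises the barrier, counted from the reactant at its lowest located minimum, by 8.5 kcal/mol. For the third, going from B3LYP-D3(BJ)/def2-SVP to ωB97X-D/def2-SVP//B3LYP-D3(BJ)/def2-SVP, in electronic energy in the gas phase, raises the barrier, counted from the reactant at its lowest located minimum, by 8.8 kcal/mol. Outside that comparison, ωB97M-V/def2-TZVP, which benchmarks usually find more accurate, gives this step a barrier of 26.8 kcal/mol and a reaction energy of +7.0 kcal/mol on the same geometries.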